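`Clc1cccc(-c2cnc[c:6]([N:9]=[N+:8]=[N-:7])[n:3]2)c1`

Start with what sits around the reacting atoms. The azide group hangs on C6 through N9, and its chain runs N9, N8, N7, with a formal plus charge on N8 and a formal minus charge on N7. C6 belongs to a six-membered ring that holds two ring nitrogens. One of these, N3, is the direct neighbour of C6. On its other side N3 is bonded to the ring carbon that carries the chlorophenyl group, so that group stands one atom away from N3. The reaction as drawn is `Clc1cccc(-c2cnc[c:6]([N:9]=[N+:8]=[N-:7])[n:3]2)c1>>Clc1cccc(-c2cnc[c:6]3[n:9][n:8][n:7][n:3]23)c1`.

The step drawn here, read from left to right, is an azide-tetrazole ring closure.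

N3-N7 is the one bond drawn as new. The product carries a five-membered ring of four nitrogens and one carbon, fused to the six-membered ring, and the formal charges of the azide are gone from the drawing. The chlorophenyl group stays on its carbon.

Several things are open for anyone holding this azide. How high is the climb to the saddle point? From which point is that climb counted? Does the number move with the method? And does the product end up above or below the azide?

To put numbers on this: unless something else is named, an energy here is an electronic energy at ωB97M-V/def2-TZVP on geometries from B3LYP-D3(BJ)/def2-SVP in the gas phase and a barrier is counted from the reactant at its lowest located minimum. For the closure of N3-N7 the calculation finds a barrier of 20.9 kcal/mol at ωB97M-V/def2-TZVP//B3LYP-D3(BJ)/def2-SVP in the gas phase, in electronic energy, above the reactant at its lowest located minimum.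

The path from the saddle point back toward the azide ends in a minimum, and this minimum is a second place to start the count. The climb then comes out as a barrier of 20.7 kcal/mol at ωB97M-V/def2-TZVP//B3LYP-D3(BJ)/def2-SVP in the gas phase, in electronic energy, above the minimum at the reactant end of the path.

Now the method. The geometries stay as they are, and only the energy calculation on them changes. On the geometries optimised at B3LYP-D3(BJ)/def2-SVP, the saddle point's and those of the minima on both sides, the barrier in electronic energy above the reactant at its lowest located minimum in the gas phase comes to 21.7 kcal/mol at B3LYP-D3(BJ)/def2-SVP, 18.3 kcal/mol at B3LYP-D3(BJ)/6-31G(d), 23.0 kcal/mol at M06-2X/6-311+G(d,p), 24.1 kcal/mol at M06-2X/def2-TZVP and 20.9 kcal/mol at ωB97M-V/def2-TZVP.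

Set against the level that made the geometries, going from B3LYP-D3(BJ)/def2-SVP to B3LYP-D3(BJ)/6-31G(d)//B3LYP-D3(BJ)/def2-SVP, in electronic energy in the gas phase, lowers the barrier, counted from the reactant at its lowest located minimum, by 3.4 kcal/mol. Next, going from B3LYP-D3(BJ)/def2-SVP to M06-2X/6-311+G(d,p)//B3LYP-D3(BJ)/def2-SVP, in electronic energy in the gas phase, raises the barrier, counted from the reactant at its lowest located minimum, by 1.3 kcal/mol. In the third comparison, going from B3LYP-D3(BJ)/def2-SVP to M06-2X/def2-TZVP//B3LYP-D3(BJ)/def2-SVP, in electronic energy in the gas phase, raises the barrier, counted from the reactant at its lowest located minimum, by 2.4 kcal/mol.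

That leaves the end of the step.

The closure has a reaction energy of 4.6 kcal/mol at B3LYP-D3(BJ)/def2-SVP in the gas phase, in electronic energy, between the minima at the two ends of the path.

It also has a reaction energy of -1.6 kcal/mol at ωB97M-V/def2-TZVP//B3LYP-D3(BJ)/def2-SVP in the gas phase, in electronic energy, between the minima at the two ends of the path.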